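The bond to be made in `CC(C)(C)[C:4](=[O:5])[N-:3][N+:2]#[C:9]c1ccccc1>>CC(C)(C)[c:4]1[o:5][c:9](-c2ccccc2)[n:2][n:3]1` is C9-O5, and the three bonds that change their order are N3-C4, C9-N2 and C4-O5. As drawn, from left to right, this step is a ring closure of an N-acyl nitrile imine to a 1,3,4-oxadiazole.

In the reactant, the reacting atoms form an open chain, drawn in the sequence O5, C4, N3, N2, C9. The carbonyl carbon C4 bears a tert-butyl group and is double-bonded to O5. C4 is also singly bonded to N3, which carries a formal negative charge. N3 is singly bonded to N2, which carries a formal positive charge and is triple-bonded to C9. C9 bears a phenyl group, attached through one ring carbon. The two formal charges stand on neighbouring nitrogens and cancel, so the molecule is neutral overall. O5 and C9 are the two ends of the chain.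

C9-O5 forms between these two ends and closes a ring. In the same step, C4-O5 drops to a single bond, N3-C4 rises to a double bond, and C9-N2 drops to a double bond. The product `CC(C)(C)[c:4]1[n:3][n:2][c:9](-c2ccccc2)[o:5]1` is new in its five-membered ring of one oxygen, two nitrogens and two carbons. O5 now links C4 and C9, and the formal charges on N3 and N2 are gone. C4 now bears O5, N3 and the tert-butyl group, while C9 bears O5, N2 and the phenyl group.

Gas phase, electronic energies, barriers from the reactant at its lowest located minimum; the geometries come from B3LYP-D3(BJ)/def2-SVP. This step's barrier is 8.3 kcal/mol at M06-2X/def2-TZVP and 5.0 kcal/mol at ωB97M-V/def2-TZVP: it moves by -3.3 kcal/mol. Eight of ten of the 44 steps of its class computed alike show a move between -3.6 kcal/mol and -3.2 kcal/mol, with a median of -3.3 kcal/mol: this step lies inside that span. What to allow for on a next step of this class computed alike: 0.3 kcal/mol around the barrier at M06-2X/def2-TZVP with the class's median added, as in eight of ten or more of these steps. For this step too the sum came within the allowance: 5.0 kcal/mol, 0.0 kcal/mol from its barrier at ωB97M-V/def2-TZVP.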